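Student: How do I think through this step, `CC1([C@@H]2[C@]([C@@H]([CH:8]=[O:1])C(C=O)=CC2)(C)[C@H](O)CC1)C.[C@H]1(CCC[N:4]1[C:2]1=[CH:6]COCC1)C(=O)[OH:9]>>[C@H]1([C@]2([C@@H](CCC(C)(C)[C@H]2CC=C1C=O)O)C)[C@H:8]([C@@H:6]1/[C:2](CCOC1)=[N+:4]1/CCC[C@H]1C([O-:9])=O)[OH:1]`?

Tutor: Begin with the groups as drawn. In the substrate, C8 is an aldehyde carbon double-bonded to O1. It stands on a ring carbon flanked by a carbon with a methyl group and by an alkene carbon with a second aldehyde group. In the pyranone proline enamine, N4 belongs to the proline ring and is bonded to C2, and C2 is double-bonded to C6. C6 carries one hydrogen and stands next to the methylene group beside the ring oxygen. The acid group of the proline sits on the carbon next to N4, and H9 is bonded to O9 of that group. In kind, the step is an addition of a proline enamine to an aldehyde.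

Now the bonds. C8-C6 forms, O1-H9 forms and H9-O9 breaks. C8-O1 falls to a single bond, C2-C6 turns into a single bond and N4-C2 rises to a double bond. In the product, N4 carries a positive charge and O9 a negative one.

So three questions are open. How close are C8 and C6 at the saddle? Where does H9 stand between O1 and O9? How high does the barrier lie?

The acid group in the computation yields H9-O9 measuring 0.98 Å at the reactant end. The computed geometry has C8-C6 at 2.04 Å in the transition state. As for H9, O1-H9 at the transition state, 1.45 Å, is longer than H9-O9, 1.04 Å. The optimised structures give C8-C6 at 1.57 Å at the end of the path and O1-H9 at 1.00 Å at the product end.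

The bond orders are of Wiberg's kind, taken from GFN2-xTB. The new bonds show a C8-C6 bond order of 0.38 at the saddle point and an O1-H9 bond order of 0.17. The acid group has an H9-O9 bond order of 0.66. The enamine shows a C2-C6 bond order of 1.36 and an N4-C2 bond order of 1.37. The aldehyde has a C8-O1 bond order of 1.47.

Now the energies. Barriers count from the partners' complex, as gas-phase electronic energy, save where noted. Behind the geometries and energies stands OrbMol v2, a neural network potential. The computation finds a 16.9 kcal/mol barrier. How do the two sides compare? The step comes out with a reaction energy of 0.0 kcal/mol between the two end minima. One starting conformer stands behind the barrier. The potential was built to copy ωB97M-V in def2-TZVPD. The energy of the saddle point was lowered by three tenths of a kcal/mol, to agree with DFT on steps of this kind.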